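Start with what the forecaster could see, and what it could not. It had the two drawn molecules, the product, the bonds that change, and the method. It had no number from the calculation. You are in the same position for the next few minutes, so look at the structures with me.

To fix the names, partner A is `[CH2:9]=[CH:4]/[CH:6]=[CH:2]/OC`, which bears C2, C4, C6 and C9, and partner B is `[CH2:5]=[CH:8]C=O`, which bears C5 and C8. Partner A carries a methoxy group on C2, and its chain runs on through C6 and C4 to the methylene end C9. Partner B carries an aldehyde group on C8, and C5 is its methylene end. What has to happen? C9-C5 forms and C2-C8 forms, so a ring of six atoms closes. Inside partner A, C4-C6 rises to a double bond, while C9-C4 drops to a single bond and C6-C2 drops to a single bond. In partner B, C5-C8 drops to a single bond. The transition state in question is the exo one, with the aldehyde's carbonyl group s-cis to the C5-C8 double bond.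

Now the forecast. The forecaster reasoned that the methoxy group pushes electron density along the chain and makes C9 the most nucleophilic atom. It reasoned that the aldehyde group pulls density out of the alkene and makes C5 the most electrophilic atom. From that pairing it expected the bond between the two methylene ends to be the more developed one at the saddle point. The bond between the two substituted carbons should then trail, and it guessed a clearly longer distance there. On the barrier, the forecaster argued that the pairing of a pushing and a pulling partner would bring the climb below that of an unactivated addition of this kind. On position, the forecaster thought that long forming bonds and a strong release of energy should put the saddle point on the reactant side of the path.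

What does the calculation give? Geometry comes up for inspection at once: the saddle point shows lengths of 2.01 Å for C9-C5 and 2.71 Å for C2-C8 at the transition state. How far have the bonds come in electronic terms? A word on definitions: the bond orders are of Wiberg's kind, in the IAO basis and the charges are IAO charges, at B3LYP-D3(BJ)/def2-SVP. On that scale, C9-C5 has covered 48% of the way to its product bond order at the transition state, and C2-C8 has covered 16% of the way to its product bond order. The vibration that carries the system over the top appears as a single imaginary frequency of 455i cm-1, and within it C9-C5 makes up 91% of the stretching of the two forming bonds in the imaginary mode. Does charge move between the molecules? The calculation says that partner A has given up 0.20 e of charge at the transition state. As for the path as a whole, the path has a single stage.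

Now you need energies, and a convention for them: the level is ωB97M-V/def2-TZVP//B3LYP-D3(BJ)/def2-SVP in the gas phase and the energies are given in electronic energy, unless something else is named; a barrier is counted from the separated molecules. The calculation gives a 16.4 kcal/mol barrier in electronic energy above the separated molecules at ωB97M-V/def2-TZVP//B3LYP-D3(BJ)/def2-SVP in the gas phase. For the whole step it gives a reaction energy of -40.3 kcal/mol in electronic energy between the separate, relaxed molecules of the two sides at ωB97M-V/def2-TZVP//B3LYP-D3(BJ)/def2-SVP in the gas phase.

That leaves the verdicts, one guess at a time. On the bond between the methylene ends, the blind forecast of 2.08 Å for C9-C5 at the transition state came out 0.07 Å too long, which counts as a hit. On the bond between the substituted carbons, the forecast of 2.55 Å for C2-C8 came out 0.16 Å too short. On the height of the climb, the blind forecast of 16.5 kcal/mol for the barrier in electronic energy above the separated molecules at ωB97M-V/def2-TZVP//B3LYP-D3(BJ)/def2-SVP in the gas phase came out 0.1 kcal/mol too high, which counts as a hit. And on where the saddle point stands along the path, the blind forecast that the transition state would be early holds: the saddle point is early.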